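What sits on the reacting carbon in `COCC[C@:1]1([Cl:6])[N:9]=[N:5]1>>COCC[C:1][Cl:6].[N:9]#[N:5]`? You find two groups on C1: a chlorine, Cl6, and a chain of two methylene groups that ends in a methoxy group. The step drawn here, read from left to right, is a loss of dinitrogen from a diazirine to a carbene. Now take the two sides in turn. The molecule on the left, `COCC[C:1]1([Cl:6])[N:9]=[N:5]1`, holds a three-membered ring of one carbon and two nitrogens. Which atoms are they? You have C1, N9 and N5, with a double bond between N9 and N5. Which bonds are gone on the right? Two bonds break, C1-N9 and C1-N5. Is there a new bond between atoms that were apart? There is none. N9-N5 rises to a triple bond, and these two atoms are the free dinitrogen, `N#N`. And the other product? That is the carbene `COCC[C:1][Cl:6]`, where C1 has two partners: Cl6 and the first methylene carbon of the chain. The energies are electronic, in the gas phase; only the level of the energy changes: the geometries are those of B3LYP-D3(BJ)/def2-SVP; by reaction energy is meant the difference between the separate, relaxed molecules of the two sides. This step's reaction energy is 14.0 kcal/mol at B3LYP-D3(BJ)/def2-SVP and 8.3 kcal/mol at ωB97M-V/def2-TZVP, a shift of -5.7 kcal/mol. For this class (107 counted steps), the median shift is -6.2 kcal/mol and eight of ten fall between -6.8 kcal/mol and -5.3 kcal/mol; this step is among those counted and lies inside that span. For a further step in this class, take 6.2 kcal/mol off the value at B3LYP-D3(BJ)/def2-SVP, and the result estimates its reaction energy at ωB97M-V/def2-TZVP, with a margin of 0.9 kcal/mol, that span's farthest reach from its median; such a margin covers the move from one level to the other and says nothing of the error left at the second. On this step: 14.0 kcal/mol less 6.2 kcal/mol gives 7.8 kcal/mol; at ωB97M-V/def2-TZVP the calculation gives 8.3 kcal/mol; the difference, 0.5 kcal/mol, is inside the margin.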